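`C=[C:9]=[N:1]/[C:8](O)=[CH:3]\C`

Four atoms make up the ring in which the bonds change at the saddle point: C9, N1, C8 and C3. In the open chain `C=[C:9]=[N:1]/[C:8](O)=[CH:3]\C` they stand in a row. C9 is the middle carbon of the cumulated end, with a methylene group on one side and N1 on the other. N1 is tied by a single bond to C8, the carbon that carries the hydroxyl group, and C8 is doubly bonded to C3, which bears a hydrogen and a methyl group.

To reach `C=[C:9]1[N:1]=[C:8](O)[CH:3]1C`, the two ends of that row have to meet. C3-C9 forms, and that closes the row on itself. C8-C3 drops to a single bond, C8-N1 rises to a double bond, and N1-C9 drops to a single bond. The methylene group stays doubly bonded to C9, outside the newly made cycle, and the hydroxyl and methyl groups remain where they were. One new bond and three reshuffled ones, all in the same step.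

The saddle point and the minima on both sides were optimised at B3LYP-D3(BJ)/def2-SVP in the gas phase; the other levels are single points on those structures. A chemist who reads a barrier in a paper reads a barrier at some level. How high is the climb here? How does the number move when the level is changed? And what does the ring closure give back at the end?

A word on conventions comes now: what follows is electronic energy at B3LYP-D3(BJ)/def2-SVP in the gas phase wherever nothing else is named, with each barrier counted from the minimum at the reactant end of the path.

The shifts come ahead of the absolute values. As the calculation has it, going from B3LYP-D3(BJ)/def2-SVP to M06-2X/def2-TZVP//B3LYP-D3(BJ)/def2-SVP, in electronic energy in the gas phase, moves the barrier, counted from the minimum at the reactant end of the path, by 0.5 kcal/mol, which counts as about the same. For the third level, going from B3LYP-D3(BJ)/def2-SVP to ωB97M-V/def2-TZVP//B3LYP-D3(BJ)/def2-SVP, in electronic energy in the gas phase, lowers the barrier, counted from the minimum at the reactant end of the path, by 1.5 kcal/mol.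

Now the heights themselves: the calculation finds that with the saddle point and the minima on both sides kept as optimised at B3LYP-D3(BJ)/def2-SVP, the barrier in electronic energy above the minimum at the reactant end of the path in the gas phase comes to 35.5 kcal/mol at B3LYP-D3(BJ)/def2-SVP, 36.0 kcal/mol at M06-2X/def2-TZVP and 34.1 kcal/mol at ωB97M-V/def2-TZVP.

That leaves the energy between the open chain and the closed product. For the geometry's own level the calculation gives a reaction energy of -5.9 kcal/mol in electronic energy between the minima at the two ends of the path at B3LYP-D3(BJ)/def2-SVP in the gas phase. The next level gives a reaction energy of -8.0 kcal/mol in electronic energy between the minima at the two ends of the path at M06-2X/def2-TZVP//B3LYP-D3(BJ)/def2-SVP in the gas phase. The third gives a reaction energy of -10.7 kcal/mol in electronic energy between the minima at the two ends of the path at ωB97M-V/def2-TZVP//B3LYP-D3(BJ)/def2-SVP in the gas phase.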